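Start with what hangs on the reacting atoms: `Cl[C:1]1=[CH:2][CH:7]=[CH:4]C1.Fc1ccc([CH:5]=[O:9])cc1>>Fc1ccc([C@@H:5]2[C@H:4]3C[C@:1](Cl)([CH:2]=[CH:7]3)[O:9]2)cc1`. In the five-membered ring, chlorine sits on C1, the carbon at one end of the diene, while C4 at the other end carries a hydrogen, and both of these carbons are joined to the ring methylene. The aldehyde carbon C5 carries a hydrogen and a benzene ring with fluorine at the opposite position, and O9 is the carbonyl oxygen. Two bonds form, C4-C5 and C1-O9. C5-O9, C2-C1 and C4-C7 each drop to a single bond, and C7-C2 rises to a double bond. The reacting atoms make a ring of six atoms at the transition state, which is endo.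

The step drawn here, read from left to right, is a hetero-Diels-Alder reaction of a diene with a heterodienophile.

How high is the barrier of this step, and which of its possible values belongs in a chemist's notebook? Which kind of energy, and which starting point?

What follows is electronic energy at ωB97M-V/def2-TZVP on geometries from B3LYP-D3(BJ)/def2-SVP in the gas phase, with each barrier counted from the separated molecules, wherever nothing else is named. In those terms the step has a barrier of 20.1 kcal/mol at ωB97M-V/def2-TZVP//B3LYP-D3(BJ)/def2-SVP in the gas phase, in electronic energy, above the separated molecules. Next on the ladder comes a barrier of 21.8 kcal/mol at ωB97M-V/def2-TZVP//B3LYP-D3(BJ)/def2-SVP in the gas phase, in electronic energy with zero-point energy, above the separated molecules. The following rung is a barrier of 21.1 kcal/mol at ωB97M-V/def2-TZVP//B3LYP-D3(BJ)/def2-SVP in the gas phase, in enthalpy, above the separated molecules. Then the calculation has a barrier of 35.1 kcal/mol at ωB97M-V/def2-TZVP//B3LYP-D3(BJ)/def2-SVP in the gas phase, in free energy (harmonic, 1 atm), above the separated molecules. A different handling of the low modes brings a barrier of 36.1 kcal/mol at ωB97M-V/def2-TZVP//B3LYP-D3(BJ)/def2-SVP in the gas phase, in free energy (low modes after Grimme, 1 atm), above the separated molecules.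

A standard state is the fixed concentration or pressure at which each species is taken to stand when its free energy is counted; for dissolved molecules it is a concentration. On that footing the step shows a barrier of 34.2 kcal/mol at ωB97M-V/def2-TZVP//B3LYP-D3(BJ)/def2-SVP in the gas phase, in free energy (low modes after Grimme, 1 M), above the separated molecules. Its harmonic counterpart is a barrier of 33.2 kcal/mol at ωB97M-V/def2-TZVP//B3LYP-D3(BJ)/def2-SVP in the gas phase, in free energy (harmonic, 1 M), above the separated molecules.

So far every number has stood on the separated molecules. Where else can the count start? The second starting point gives the step a barrier of 26.7 kcal/mol at ωB97M-V/def2-TZVP//B3LYP-D3(BJ)/def2-SVP in the gas phase, in electronic energy, above the complex of the two partners. Beside it stands a barrier of 29.4 kcal/mol at ωB97M-V/def2-TZVP//B3LYP-D3(BJ)/def2-SVP in the gas phase, in free energy (low modes after Grimme, 1 atm), above the complex of the two partners. The gap between the two zeros has a figure of its own: counted from the complex of the two partners the barrier in electronic energy at B3LYP-D3(BJ)/def2-SVP in the gas phase is 8.9 kcal/mol higher than counted from the separated molecules. Keep basis-set superposition in mind: with a double-zeta basis, partners that sit close use each other's basis functions, so the complex and the saddle point both come out a few kcal/mol too low relative to the separated molecules.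

Where does the step lead? The step ends with a -3.3 kcal/mol reaction energy at ωB97M-V/def2-TZVP//B3LYP-D3(BJ)/def2-SVP in the gas phase, in electronic energy, between the minima at the two ends of the path. The calculation also has a 3.5 kcal/mol reaction energy at B3LYP-D3(BJ)/def2-SVP in the gas phase, in electronic energy, between the minima at the two ends of the path.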